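`Br[C:7]#[CH:2].C1CO[BH:8]O1`

Start with what sits on the triple bond. One end, C7, carries a bromine; the other end, C2, carries a hydrogen. The partner is a five-membered ring made of one boron, two oxygens and two carbons. Its boron, B8, holds the two ring oxygens and a hydrogen, H8. Written out, the step is `Br[C:7]#[CH:2].C1CO[BH:8]O1>>Br/[CH:7]=[CH:2]/[B:8]1OCCO1`.

From the drawing, C2-B8 forms, C7-H8 forms and B8-H8 breaks, so two bonds form and one breaks. The C2-C7 triple bond drops to a double bond. Boron ends up on the carbon that carried the hydrogen, H8 ends up on the carbon that carries the bromine, and the bromine stays where it was. The step drawn here, read from left to right, is a hydroboration of an alkyne by a free monomeric borane, boron and hydrogen adding to one side over four centres.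

The saddle point and the minima on both sides were optimised at B3LYP-D3(BJ)/def2-SVP, and every other level named below is a single point on those geometries. How high is the barrier to this step? What happens to that number when the same structures go to other levels? And what does the dispersion term do to it?

Unless something else is named, barriers are counted from the separated molecules and given in electronic energy, in the gas phase, at B3LYP-D3(BJ)/def2-SVP. Start from the dispersion term: at B3LYP-D3(BJ)/def2-SVP, in electronic energy, the D3(BJ) dispersion term lowers the barrier, counted from the separated molecules, by 4.8 kcal/mol. Next comes the first of the other two levels: in electronic energy in the gas phase, the change from B3LYP-D3(BJ)/def2-SVP to M06-2X/def2-TZVP//B3LYP-D3(BJ)/def2-SVP raises the barrier, counted from the separated molecules, by 3.3 kcal/mol. For the remaining level, in electronic energy in the gas phase, the change from B3LYP-D3(BJ)/def2-SVP to PBE0-D3(BJ)/def2-TZVP//B3LYP-D3(BJ)/def2-SVP lowers the barrier, counted from the separated molecules, by 2.0 kcal/mol.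

That leaves the barriers themselves, taken in the same order. The step carries a barrier that comes to 33.2 kcal/mol in electronic energy above the separated molecules at B3LYP-D3(BJ)/def2-SVP in the gas phase. Beside it stands a barrier that comes to 38.0 kcal/mol in electronic energy above the separated molecules at B3LYP/def2-SVP//B3LYP-D3(BJ)/def2-SVP in the gas phase. Then comes a barrier that comes to 36.5 kcal/mol in electronic energy above the separated molecules at M06-2X/def2-TZVP//B3LYP-D3(BJ)/def2-SVP in the gas phase. The last of the four is a barrier that comes to 31.2 kcal/mol in electronic energy above the separated molecules at PBE0-D3(BJ)/def2-TZVP//B3LYP-D3(BJ)/def2-SVP in the gas phase.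

Now the whole step, from the left side of the drawing to the right. The calculation has a reaction energy of -61.8 kcal/mol in electronic energy between the separate, relaxed molecules of the two sides at B3LYP-D3(BJ)/def2-SVP in the gas phase. Beside it stands a reaction energy of -58.2 kcal/mol in electronic energy between the separate, relaxed molecules of the two sides at B3LYP/def2-SVP//B3LYP-D3(BJ)/def2-SVP in the gas phase. Then comes a reaction energy of -56.2 kcal/mol in electronic energy between the separate, relaxed molecules of the two sides at M06-2X/def2-TZVP//B3LYP-D3(BJ)/def2-SVP in the gas phase. The last of the four is a reaction energy of -62.5 kcal/mol in electronic energy between the separate, relaxed molecules of the two sides at PBE0-D3(BJ)/def2-TZVP//B3LYP-D3(BJ)/def2-SVP in the gas phase.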